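How far along its path does the saddle point of this step lie, and does the step stand with the others of its kind?

Let us begin with the drawing itself: `CCC[CH:1]=[O+:9][BH-:4](C)C>>CCC[CH2:1][O:9][B:4](C)C`. Look at what sits on the reacting atoms on the left side. C1 carries a propyl chain, one hydrogen of its own and a double bond to O9. The chain reaches C1 through a methylene carbon, the next carbon along. B4 carries two methyl groups and H4, and its fourth neighbour is O9. O9 stands between C1 and B4 and has no further neighbour. As drawn, O9 bears a positive formal charge and B4 a negative one. The left side is one molecule and so is the right side, and neither holds a ring.

As drawn, from left to right, this step is a hydride shift from boron to carbon in the Lewis adduct of a borane and a carbonyl compound.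

Now follow the atoms from left to right. One atom changes its partner, and that atom is H4. H4-C1 forms, and B4-H4 breaks. These are the two bonds to keep an eye on, one forming and one breaking, and H4 is the atom shared between them. C1-O9 drops to a single bond. B4-O9 is drawn as a single bond on both sides.

Read the right side in the same way. C1 has four neighbours there: the propyl chain, its own hydrogen, the former H4 and O9. It has become a methylene carbon joined to oxygen. B4 has three neighbours: the two methyl groups and O9. O9 still stands between C1 and B4, and the drawing shows no formal charge on any atom. The propyl chain stays on C1 from one side to the other, and the two methyl groups stay on B4.

So the structures pose a plain question. Between the left side and the right side, where does the saddle point stand, as judged by H4-C1 and B4-H4, and where does that place this step among its relatives?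

Counted from the minimum at the reactant end of the path, the energies are electronic, at B3LYP-D3(BJ)/def2-SVP in the gas phase; how far a bond has come is measured by the share made of its change in Wiberg bond order from end to end of the path. 12.1 kcal/mol up to the saddle point, -44.4 kcal/mol from end to end of the path. The saddle point in numbers: H4-C1 1.94 Å (bond order 0.09) and B4-H4 1.26 Å (bond order 0.80). The 85 steps of its class, computed alike, have a median of 10% for how far the two forming and breaking bonds have come at the saddle point, and eight of ten lie between 4% and 14%; here it is 12% on the mean: this step lies inside that span. Of these steps the half with a reaction energy of -37.5 kcal/mol or under has its saddle points at a median of 12%, the other half at 10%: 2 points apart, the more downhill half the further along, but step by step the tie is weak (a correlation of -0.16 between reaction energy and progress; short of -0.50): in this class the two halves do not part clearly; this step is of the more downhill half. Its class beside two others computed alike, in the order of their median reaction energies; each gives that median and the median of how far the bonds have come at the saddle points: this step's class, 85 steps: -37.5 kcal/mol, 10%; a hetero-Diels-Alder reaction of a heterodiene with an alkene, 153 steps: -28.7 kcal/mol, 36%; a [1,5]-sigmatropic shift of an acyl group around a cyclopentadiene ring, 97 steps: -1.7 kcal/mol, 50%. In this step's class the bonds have come within 6 points of the class's median in eight of ten or more of the steps: so much to allow for on a next step of the class.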